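`c1ccc(/[N:1]=[CH:2]/[O:7][c:5]2ccccc2)cc1>>c1ccc([N:1]([CH:2]=[O:7])[c:5]2ccccc2)cc1`

`O=Cc1cc[c:5]([O:7]/[CH:2]=[N:1]/c2ccccc2)cc1>>O=Cc1cc[c:5]([N:1](c2ccccc2)[CH:2]=[O:7])cc1`

The two reactions drawn here belong to one class: read from left to right, each is a Chapman rearrangement.

In both the hydrogen member and the formyl member the reacting chain stays the same: a phenyl ring on N1, N1 doubly bonded to C2, C2 carrying one hydrogen and singly bonded to O7, and O7 joined to C5, a carbon of a second aromatic ring. Each starting molecule is an imidate of formic acid, with one aryl group on oxygen and a phenyl group on nitrogen. In both reactions the C5-N1 bond forms and the C5-O7 bond breaks. C2-N1 drops to a single bond and O7-C2 rises to a double bond. The one change between the two lies in the ring that holds C5. In the hydrogen member this is a plain phenyl ring, with a hydrogen on the ring carbon opposite C5. In the formyl member a formyl group stands on that opposite carbon. This group sits on none of the atoms that gain or lose a bond and on no neighbour of one: three ring bonds separate its ring carbon from C5. The product of the hydrogen member is diphenylformamide, with N1 carrying C2 and two phenyl rings. The product of the formyl member is a formamide whose N1 carries C2, one phenyl ring and the ring bearing the formyl group, which stays intact.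

Both members' barriers are counted from the reactant at its lowest located minimum; a gap is called only where it is larger than 1.0 kcal/mol; the kind of energy and the level stay the same throughout: electronic energy, at B3LYP-D3(BJ)/def2-SVP; the geometries come from the gas phase for both media.

In the gas phase, the hydrogen member has a barrier of 44.6 kcal/mol and the formyl member one of 41.6 kcal/mol, a gap of 3.0 kcal/mol with the formyl member as the lower.

For the hydrogen member the barrier in a conductor-like polarizable continuum model of toluene is 43.4 kcal/mol, for the formyl member it is 39.5 kcal/mol, a gap of 3.9 kcal/mol with the formyl member as the lower.

Going from the gas phase to the conductor-like model of toluene, the barrier of the hydrogen member moves by -1.2 kcal/mol, that of the formyl member by -2.1 kcal/mol; with its sign, as the formyl member's barrier less the hydrogen member's, the gap reads -3.0 kcal/mol and then -3.9 kcal/mol: a move of 0.9 kcal/mol.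

Taking the counted pairs of the class together, 178 pairs of 132 reactions, 1.1 kcal/mol is the median size of a barrier's move and 0.4 kcal/mol that of a gap's; eight of ten gaps move by 0.8 kcal/mol or less; among the 99 pairs with a called gap in the gas phase the order is the same in the conductor-like model of toluene for 85, the other way round for none and too close to call for 14; the count takes in this pair too.

Should a further pair of this class come up, the gap in the gas phase carries over to the conductor-like model of toluene as it is, within 0.8 kcal/mol in eight cases of ten; the barriers themselves move at least twice as far: 1.1 kcal/mol in the median against 0.4 kcal/mol; how true the continuum model is lies outside these numbers.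

This pair's own move of the gap, 0.9 kcal/mol, lies beyond the 0.8 kcal/mol that covers eight cases of ten; the pair's order holds: the formyl member has the lower barrier in the gas phase and in the conductor-like model of toluene.

How often such an estimate holds was counted on some computed cases of the class; for further cases it may hold less often.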